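In `CC[C:4](C)=[C:3]=O`, ethylmethylketene, the terminal carbon C4 carries an ethyl group and a methyl group and is doubly bonded to C3, whose other double bond goes to oxygen. In `O=[C:9]=[CH:8]Br`, bromoketene, the terminal carbon C8 carries a bromine atom and a hydrogen atom and is doubly bonded to C9, whose other double bond also goes to oxygen. C3 and C9 carry no further group. The step as drawn is `CC[C:4](C)=[C:3]=O.O=[C:9]=[CH:8]Br>>CC[C@@:4]1(C)[C:3](=O)[C@@H:8](Br)[C:9]1=O`. As drawn, from left to right, this step is a [2+2] cycloaddition of two ketenes to a cyclobutane-1,3-dione.

Two bonds form, and each joins the substituted terminal carbon of one molecule to the carbonyl carbon of the other. On one side, C4 of the ethyl- and methyl-bearing molecule meets C9 of the bromine-bearing molecule, and C4-C9 forms. On the other side, C8 meets C3, and C3-C8 forms. Each ketene gives up one carbon-carbon double bond: C4-C3 drops to a single bond, and C8-C9 drops to a single bond. Each of the carbons C3 and C9 keeps its oxygen as drawn, and no atom leaves either molecule. New in the product is a four-membered carbon ring, in which the carbonyl carbons C3 and C9 are separated by C4 on one side and C8 on the other. C4 now bears the ethyl and methyl groups beside its two ring bonds, and C8 bears the bromine and hydrogen beside its two. Both are stereocentres, each with a defined configuration in the drawn product.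

Geometries from B3LYP-D3(BJ)/def2-SVP; on them electronic energies in the gas phase, barriers from the separated molecules. Between B3LYP-D3(BJ)/def2-SVP and ωB97M-V/def2-TZVP this step's barrier moves by +3.6 kcal/mol: from 4.5 kcal/mol to 8.1 kcal/mol. Eight of ten of the 99 steps of its class computed alike show a move between +3.6 kcal/mol and +5.9 kcal/mol, with a median of +4.6 kcal/mol: this step lies at the lower edge of that span. In eight of ten or more of these steps the class's median, added to the barrier at B3LYP-D3(BJ)/def2-SVP, gave the barrier at ωB97M-V/def2-TZVP to within 1.3 kcal/mol: on a next step of the class computed alike allow for that much. For this step the sum is 9.1 kcal/mol and the barrier at ωB97M-V/def2-TZVP 8.1 kcal/mol: 1.0 kcal/mol apart, within the allowance; without the median added the miss is 3.6 kcal/mol; this step is one of the 99 steps counted.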